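`COC(=O)[C:2](C#N)=[N+:1]=[N-:9].CS[CH:8]=[CH2:4]`

Notes for later, one step only. Start with the carbon of the diazo compound: C2 carries a methyl ester and a cyano group, and its third neighbour is N1, the central nitrogen of the diazo unit, which ends in N9. As drawn, N1 bears the formal plus charge and N9 the formal minus. The partner is an alkene: C8 carries a methylthio group, attached through sulfur, and one hydrogen, and C4 is a methylene end. The whole step, labelled: `COC(=O)[C:2](C#N)=[N+:1]=[N-:9].CS[CH:8]=[CH2:4]>>COC(=O)[C@@:2]1(C#N)[N:1]=[N:9][CH2:4][C@H:8]1SC`.

Now walk forward from the drawing. The chain of C2, N1 and N9 has two ends, C2 and N9, and the alkene has two carbons, C8 and C4. In the product each end of the chain has a carbon of the alkene on it: C2 is bonded to C8, and N9 is bonded to C4. This pairing places the carbon with the ester and cyano groups beside the carbon with the methylthio group, and it places the methylene end beside nitrogen.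

Bond by bond: C2-C8 forms and N9-C4 forms, and no bond breaks as drawn. C2-N1 drops to a single bond. C8-C4 drops to a single bond. N1-N9 is drawn double on both sides, and the product carries no formal charges.

The product is a ring of five atoms, running C2, N1, N9, C4, C8 and back to C2. C2 now holds the ester, the cyano group, N1 and C8, four different neighbours, so it is a stereocentre. C8 holds the methylthio group, a hydrogen, C2 and C4, so it is a stereocentre as well, and both centres are drawn with a defined configuration. C4 keeps two hydrogens and stands between N9 and C8. At the saddle point the reacting atoms form a ring of five atoms.

Each number in a solvent rests on single points at the gas-phase geometries, in electronic energy at B3LYP-D3(BJ)/def2-SVP, and is set against the gas phase; the barrier is counted from the complex of the two partners; up to 0.5 kcal/mol counts as about the same. The calculation finds a barrier of 23.6 kcal/mol in the gas phase. For acetonitrile, the conductor-like model lowers the barrier by 0.5 kcal/mol; SMD lowers it by 1.5 kcal/mol: the first counts as about the same as in the gas phase. For toluene, the conductor-like model lowers the barrier by 0.3 kcal/mol; SMD lowers it by 0.8 kcal/mol: the first counts as about the same as in the gas phase. Between the two solvents in the conductor-like model the barrier differs by 0.2 kcal/mol, which counts as about the same. Charges are IAO charges. The labelled atoms are C2, N1 and N9 of the diazo unit and C8 and C4 of the alkene: C2-C8 and N9-C4 form, C2-N1 and C8-C4 drop to a single bond, and N1-N9 is drawn double on both sides. Signs aside, the labelled atoms bear 0.28 e less charge at the transition state than at the reactant end of the path. In every 100 steps computed alike whose labelled atoms bear over 0.10 e less charge, signs aside, at the transition state, acetonitrile in the conductor-like model lowers the barrier in 31, raises it in 33 and leaves it about the same in 36: this step belongs to the 36 with about the same barrier; in SMD acetonitrile lowers this step's barrier.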